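The question is how high the barrier is for the elimination that turns `C[N+:2](C)([O-:1])[CH2:8][CH2:4]C1CCC1` into `CN(C)O` and `C=CC1CCC1`, and what value that barrier takes at other levels of theory.

N2 carries two methyl groups and O1, with a formal positive charge on N2 and a formal negative charge on O1. C8 is the methylene carbon on N2, and C4 next to it bears H4 and the cyclobutyl ring. Comparing the two sides, the H4-O1 bond forms, the H4-C4 bond breaks, the C8-N2 bond breaks and C4-C8 rises to a double bond. Both products are neutral molecules.

The forecaster reasoned that the cyclic arrangement should be well organised and that the negative oxygen should strongly drive the step. It reasoned that the chain would rotate freely enough to reach the arrangement needed. The forecaster expected the reaction to run downhill in electronic energy because charge separation would be relieved. It expected a new oxygen-hydrogen bond and a carbon-carbon pi bond to outweigh the lost carbon-hydrogen and carbon-nitrogen bonds. It thought that the loss of the carbon-nitrogen bond would offset part of this gain.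

One convention covers the energies below: the level is ωB97M-V/def2-TZVP//B3LYP-D3(BJ)/def2-SVP in the gas phase and the energies are given in electronic energy, unless something else is named; a barrier is counted from the reactant at its lowest located minimum. For this step the calculation finds a 27.5 kcal/mol barrier in electronic energy above the reactant at its lowest located minimum at ωB97M-V/def2-TZVP//B3LYP-D3(BJ)/def2-SVP in the gas phase. The blind forecast of 27.0 kcal/mol for the barrier in electronic energy above the reactant at its lowest located minimum at ωB97M-V/def2-TZVP//B3LYP-D3(BJ)/def2-SVP in the gas phase came out 0.5 kcal/mol too low, which counts as a hit. Setting the two sides of the equation against each other yields a 6.3 kcal/mol reaction energy in electronic energy between the separate, relaxed molecules of the two sides at ωB97M-V/def2-TZVP//B3LYP-D3(BJ)/def2-SVP in the gas phase. The blind forecast of -8.0 kcal/mol for the reaction energy in electronic energy between the separate, relaxed molecules of the two sides at ωB97M-V/def2-TZVP//B3LYP-D3(BJ)/def2-SVP in the gas phase came out 14.3 kcal/mol too low.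

Now the same structures at other levels. With the saddle point and the minima on both sides kept as optimised at B3LYP-D3(BJ)/def2-SVP, the barrier in electronic energy above the reactant at its lowest located minimum in the gas phase comes to 19.4 kcal/mol at B3LYP-D3(BJ)/def2-SVP, 21.7 kcal/mol at B3LYP/6-31G(d), 23.0 kcal/mol at B3LYP-D3(BJ)/6-31G(d), 28.4 kcal/mol at M06-2X/6-31G(d) and 27.5 kcal/mol at ωB97M-V/def2-TZVP. Each of these can be held against the level on which the geometries were optimised. In the first comparison, in electronic energy in the gas phase, the change from B3LYP-D3(BJ)/def2-SVP to B3LYP/6-31G(d)//B3LYP-D3(BJ)/def2-SVP raises the barrier, counted from the reactant at its lowest located minimum, by 2.4 kcal/mol. In the second, in electronic energy in the gas phase, the change from B3LYP-D3(BJ)/def2-SVP to B3LYP-D3(BJ)/6-31G(d)//B3LYP-D3(BJ)/def2-SVP raises the barrier, counted from the reactant at its lowest located minimum, by 3.6 kcal/mol. In the third, in electronic energy in the gas phase, the change from B3LYP-D3(BJ)/def2-SVP to M06-2X/6-31G(d)//B3LYP-D3(BJ)/def2-SVP raises the barrier, counted from the reactant at its lowest located minimum, by 9.0 kcal/mol.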